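The question is how high the barrier of this step stands, and by how much the number differs from one level of theory to the next.

The ring in which the bonds change at the saddle point of `CC(C)C[NH2:5].[H]/[N:9]=[N:4]/[H]>>CC(C)C[NH:5][NH:4][NH2:9]` holds four atoms: N5, H5, N9 and N4. One reactant is `CC(C)C[NH2:5]`, whose nitrogen N5 carries H5; the other is `[H]/[N:9]=[N:4]/[H]`, with its double bond between N4 and N9. Reading round the ring, N5-H5 breaks, N9-H5 forms, N4-N5 forms and N4-N9 drops to a single bond. Two bonds form and one breaks in the same step. The product `CC(C)C[NH:5][NH:4][NH2:9]` holds a chain of three nitrogen atoms, N5, N4 and N9, and H5 ends on N9, the terminal nitrogen of that chain.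

The saddle point and the minima on both sides were optimised at B3LYP-D3(BJ)/def2-SVP, and every other level here is a single point on those geometries. What barrier does the step have at the level of its geometry, what do the two single-point levels give, and how large is each shift?

Throughout, the level is B3LYP-D3(BJ)/def2-SVP in the gas phase and the energies are given in electronic energy, unless something else is named; a barrier is counted from the separated molecules. The calculation gives the step a barrier of 50.8 kcal/mol in electronic energy above the separated molecules at B3LYP-D3(BJ)/def2-SVP in the gas phase.

The first single point comes next. Here the step has a barrier of 53.9 kcal/mol in electronic energy above the separated molecules at M06-2X/def2-TZVP//B3LYP-D3(BJ)/def2-SVP in the gas phase. Set against B3LYP-D3(BJ)/def2-SVP, M06-2X/def2-TZVP//B3LYP-D3(BJ)/def2-SVP raises the barrier, counted from the separated molecules, by 3.1 kcal/mol, both in electronic energy in the gas phase.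

That leaves the second single point, again on the same geometries. The step now comes out with a barrier of 54.1 kcal/mol in electronic energy above the separated molecules at ωB97M-V/def2-TZVP//B3LYP-D3(BJ)/def2-SVP in the gas phase. Set against B3LYP-D3(BJ)/def2-SVP, ωB97M-V/def2-TZVP//B3LYP-D3(BJ)/def2-SVP raises the barrier, counted from the separated molecules, by 3.3 kcal/mol, both in electronic energy in the gas phase.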